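The question is what happens, bond by bond and in energy, when the diazo compound `CCC(=[N+]=[N-])C(=O)OC` reacts with the alkyne `C#CCO`, and how high the barrier is.

The answer starts at the reactant end of the path, with the two molecules as drawn: `CC[C:1](C(=O)OC)=[N+:9]=[N-:3].OC[C:7]#[CH:6]>>CC[C@:1]1(C(=O)OC)[N:9]=[N:3][C:7](CO)=[CH:6]1`. The step drawn here, read from left to right, is a 1,3-dipolar cycloaddition of a diazo compound to an alkyne.

On the left, C1 carries an ethyl group and a methyl ester group, and a double bond joins it to N9. N9 bears the formal positive charge and is doubly bonded to N3, which bears the formal negative charge and stands at the end of the chain. In the alkyne, a triple bond joins C6 and C7. C6 is the terminal carbon and carries one hydrogen, and C7 carries the hydroxymethyl group.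

Comparing the two sides of the drawing gives the bonds at stake. Two bonds form: C1-C6 and N3-C7. C1-N9 drops to a single bond. C6-C7 is drawn as a double bond on the right, and N9-N3 is drawn double on both sides. The molecule on the right holds a five-membered ring. Its atoms, in order round the ring, are C1, N9, N3, C7 and C6. The ethyl and ester groups stay on C1, the hydroxymethyl group stays on C7, and C6 keeps its hydrogen.

Now for the path itself. Energies are given in electronic energy at B3LYP-D3(BJ)/def2-SVP in the gas phase and a barrier is counted from the complex of the two partners, unless something else is named. By bond order is meant the Wiberg bond order in the IAO basis, by charge the IAO charge.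

Take the atom pairs C1, C6 and N3, C7. 24% of the way along the stretch of the path in which the bonds change, the electronic energy at B3LYP-D3(BJ)/def2-SVP in the gas phase lies 18.1 kcal/mol above the complex of the two partners; C1-C6 measures 2.28 Å (bond order 0.21), N3-C7 measures 2.41 Å (0.17).

Where does the transition state lie? The transition state comes at 33% of the stretch of the path in which the bonds change.

How high does it stand? The calculation gives a barrier of 19.2 kcal/mol at B3LYP-D3(BJ)/def2-SVP in the gas phase, in electronic energy, above the complex of the two partners. Beside it stands a barrier of 20.6 kcal/mol at ωB97M-V/def2-TZVP//B3LYP-D3(BJ)/def2-SVP in the gas phase, in electronic energy, above the complex of the two partners.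

How far have the two forming bonds come at the transition state? The two forming bonds have made 28% of their change in bond order at the transition state, on average: by that measure (under 40% early, over 60% late) it is early; where it lies on the way, in per cent of the stretch, is another measure. Along the path the bonds change in one stage.

Now read C1-C6 and N3-C7 once more. 99% of the way along the stretch of the path in which the bonds change, the electronic energy at B3LYP-D3(BJ)/def2-SVP in the gas phase lies 33.2 kcal/mol below the complex of the two partners; C1-C6 measures 1.56 Å (bond order 0.97), N3-C7 measures 1.54 Å (0.99).

The point at 99% of that stretch is not the path's end: its energy stands 6.7 kcal/mol above the minimum at the product end of the path. The calculation finds a -39.9 kcal/mol reaction energy at B3LYP-D3(BJ)/def2-SVP in the gas phase, in electronic energy, between the minima at the two ends of the path.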